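`c1coc([C@H:5]2[CH:3]=[CH:1][CH2:10][CH:6]=[CH:4]2)c1`

Notes to self on this one, working from the drawing.

The central ring has six carbons. C5 carries H5 and a furan ring, attached through the furan carbon next to the ring oxygen. The furan ring has five ring atoms, one of them oxygen. Straight across the ring from C5 sits C10, a methylene carbon that carries H10 and a second hydrogen and no other group. C5 and C10 are the two saturated ring carbons, and they share no direct bond: one route between them runs through C3 and C1, the other through C4 and C6. The drawn double bonds are C3-C1 and C6-C4, so each double bond has one end next to C5 and the other end next to C10.

Written out, the step is `c1coc([C@H:5]2[CH:3]=[CH:1][CH2:10][CH:6]=[CH:4]2)c1>>c1coc(-[c:5]2[cH:3][cH:1][cH:10][cH:6][cH:4]2)c1.[H][H]`.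

As drawn, from left to right, this step is a loss of dihydrogen from a cyclohexa-1,4-diene to an arene.

The two sides of the drawing settle which bonds must change. H5-C5 breaks, C10-H10 breaks, and H5-H10 forms, so two bonds break and one forms. Of the two hydrogens on C10, only H10 leaves; the other stays on C10 in the product. The hydrogens on C3, C1, C6 and C4 stay where they are. The furan ring stays on C5, and its own bonds are off the list of changing bonds. In the product the central ring is a benzene ring, and C5-C3, C5-C4, C1-C10, C10-C6, C3-C1 and C6-C4 are its ring bonds.

That leaves three open questions. Where along the path does the transition state lie? How high is it? Do the two breaking bonds go at once, or one and then the other?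

A note on terms: by bond order is meant the Wiberg bond order in the IAO basis. And a note on the energies: the level is B3LYP-D3(BJ)/def2-SVP in the gas phase and the energies are given in electronic energy, unless something else is named; a barrier is counted from the minimum at the reactant end of the path.

Now along the path, starting from the reactant end, and with the position of the saddle point.

The transition state comes at 36% of the stretch of the path in which the bonds change. Judged by how far the bond changes have come, the transition state is central.

At the saddle point there are three distances to look at: the gap between H5 and H10, the stretch from H5 back to C5, and the stretch from H10 back to C10. 36% into the stretch of the path in which the bonds change, the electronic energy at B3LYP-D3(BJ)/def2-SVP in the gas phase stands at 42.8 kcal/mol above the minimum at the reactant end of the path; H5-H10 is 1.05 Å long (bond order 0.40), H5-C5 is 1.51 Å long (0.45), C10-H10 is 1.45 Å long (0.49).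

Next, the height of that saddle point. The step carries a barrier in electronic energy above the minimum at the reactant end of the path at B3LYP-D3(BJ)/def2-SVP in the gas phase that comes to 42.8 kcal/mol, and beside it stands a barrier in electronic energy above the minimum at the reactant end of the path at ωB97M-V/def2-TZVP//B3LYP-D3(BJ)/def2-SVP in the gas phase that comes to 47.3 kcal/mol.

Now the two breaking bonds. They sit on opposite carbons of the ring, and both of their hydrogens end up in the same new bond. Along the path H5-C5 and C10-H10 change together. At the transition state, H5-C5 and C10-H10 are about equally far along. Taking each one by its midpoint, H5-C5 is half changed at 35% of the stretch of the path in which the bonds change, and C10-H10 is half changed at 37% of that stretch. For the new bond between the two hydrogens, H5-H10 is half changed at 41% of that stretch.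

Next stop: the same three bonds again, further along the stretch.

95% into the stretch of the path in which the bonds change, the electronic energy at B3LYP-D3(BJ)/def2-SVP in the gas phase stands at 16.8 kcal/mol above the minimum at the reactant end of the path; H5-H10 is 0.77 Å long (bond order 0.93), H5-C5 is 2.09 Å long (0.04), C10-H10 is 2.05 Å long (0.05). At 95% of that stretch the path is not yet at its end: the energy there lies 26.0 kcal/mol above the minimum at the product end of the path. The whole step comes with a -9.2 kcal/mol reaction energy in electronic energy between the minima at the two ends of the path at B3LYP-D3(BJ)/def2-SVP in the gas phase.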